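`N#C[CH:3](O)[C:2]#[N:6]`

Which groups stand on the reacting atoms? C3 carries a hydroxyl group, one hydrogen and two cyano groups, and C2 and N6 are the carbon and the nitrogen of one of those cyano groups: `N#C[CH:3](O)[C:2]#[N:6]>>N#C[C@H:3](O)[N+:6]#[C-:2]`. A carbon-nitrogen bond forms and a carbon-carbon bond breaks: this step and the other members of its class, steps that start from one molecule, taken from two public data sets and computed anew, share this pattern of bonds. The sorting looks at the changing bonds and at which of them share an atom, at nothing beyond in the molecule; the members hold up to 10 non-hydrogen atoms.

What is the starting molecule? It is a single neutral molecule with no formal charges, built around C3. The only neighbours of C2 are C3 and N6, with a triple bond between C2 and N6. The only neighbour of N6 is C2, which leaves that nitrogen as the end of the group.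

Which bonds change, and between which atoms? C3-N6 forms and C3-C2 breaks, and both of these bonds end at C3.

What shape do the reacting atoms take at the saddle point? C2, C3 and N6 form a ring of three atoms there.

What is new in the product? C3 now holds N6 in place of C2, which makes an isocyano group. N6 stands between C3 and C2 with a formal positive charge, and C2 is the end atom with a formal negative charge. C3 now bears four different groups and is drawn with a defined configuration.

Electronic energies in the gas phase, barriers from the minimum at the reactant end of the path; both levels on geometries from B3LYP-D3(BJ)/def2-SVP. Between M06-2X/def2-TZVP and ωB97M-V/def2-TZVP this step's barrier moves by -1.0 kcal/mol: from 53.4 kcal/mol to 52.4 kcal/mol. For that change the class's median is -0.6 kcal/mol over 297 steps computed alike; eight of ten lie between -1.4 kcal/mol and +2.3 kcal/mol; this step lies inside that span. A median move of -0.6 kcal/mol is less than the scatter around it: the allowance counts for more than the median; take the barrier at M06-2X/def2-TZVP of a next step computed alike and add the median of its class; the barrier at ωB97M-V/def2-TZVP should lie within 2.9 kcal/mol of that: in the class itself that held for eight of ten or more of the steps. If nothing is added, this step's barrier at M06-2X/def2-TZVP is 1.0 kcal/mol off the one at ωB97M-V/def2-TZVP; once the median is added the distance is 0.4 kcal/mol (the sum: 52.8 kcal/mol): within the allowance. This step is one of the 297 steps counted.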